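The bonds at stake in `C[C:8](C)=[N+:6]=[N-:7].COC(=O)C[C:4](C)=[CH2:1]>>COC(=O)C[C@:4]1(C)[C:8](C)(C)[N:6]=[N:7][CH2:1]1` are C8-C4 and N7-C1, and both are new. No bond breaks outright. C8-N6 drops to a single bond, and C4-C1 drops to a single bond. C8 carries two methyl groups, and N7 is the terminal nitrogen. C1 is a methylene end, while C4 carries a methyl group and a methylene that bears the ester group. The product ring has five atoms: C4, C8, N6, N7 and C1.

The step drawn here, read from left to right, is a 1,3-dipolar cycloaddition of a diazo compound to an alkene.

The saddle point of this step can be quoted as several different barriers. How high is it in bare electronic energy, and what becomes of that number when the kind of energy, the level and the medium are varied?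

Unless something else is named, an energy here is an electronic energy at ωB97M-V/def2-TZVP on geometries from B3LYP-D3(BJ)/def2-SVP in the gas phase and a barrier is counted from the separated molecules. On this footing the step has a 16.3 kcal/mol barrier above the separated molecules, in electronic energy at ωB97M-V/def2-TZVP//B3LYP-D3(BJ)/def2-SVP in the gas phase.

How does the barrier look with the vibrations at their zero point counted in? The calculation now places the step at an 18.0 kcal/mol barrier above the separated molecules, in electronic energy with zero-point energy at ωB97M-V/def2-TZVP//B3LYP-D3(BJ)/def2-SVP in the gas phase.

What does enthalpy make of it? The step carries a 17.0 kcal/mol barrier above the separated molecules, in enthalpy at ωB97M-V/def2-TZVP//B3LYP-D3(BJ)/def2-SVP in the gas phase.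

And free energy? Here the computed value is a 32.0 kcal/mol barrier above the separated molecules, in free energy (harmonic, 1 atm) at ωB97M-V/def2-TZVP//B3LYP-D3(BJ)/def2-SVP in the gas phase.

How much hangs on the soft vibrations? The treatment of low modes after Grimme gives each vibration an entropy between that of a harmonic oscillator and that of a free rotor, closer to the rotor the softer the vibration, and it leaves zero-point energy and enthalpy harmonic. With that treatment the step shows a 32.2 kcal/mol barrier above the separated molecules, in free energy (low modes after Grimme, 1 atm) at ωB97M-V/def2-TZVP//B3LYP-D3(BJ)/def2-SVP in the gas phase.

What about the standard state? The harmonic treatment comes out at a 30.1 kcal/mol barrier above the separated molecules, in free energy (harmonic, 1 M) at ωB97M-V/def2-TZVP//B3LYP-D3(BJ)/def2-SVP in the gas phase. The treatment of low modes comes out at a 30.3 kcal/mol barrier above the separated molecules, in free energy (low modes after Grimme, 1 M) at ωB97M-V/def2-TZVP//B3LYP-D3(BJ)/def2-SVP in the gas phase.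

What do other levels give on the same geometries? The barrier in electronic energy above the separated molecules in the gas phase, always with the saddle point and the minima on both sides as optimised at B3LYP-D3(BJ)/def2-SVP, comes to 12.5 kcal/mol at B3LYP-D3(BJ)/def2-SVP, 17.7 kcal/mol at M06-2X/def2-TZVP, 15.9 kcal/mol at ωB97X-D/6-311+G(d,p) and 16.3 kcal/mol at ωB97M-V/def2-TZVP. Taken one at a time, going from B3LYP-D3(BJ)/def2-SVP to M06-2X/def2-TZVP//B3LYP-D3(BJ)/def2-SVP, in electronic energy in the gas phase, raises the barrier, counted from the separated molecules, by 5.2 kcal/mol. Likewise, going from B3LYP-D3(BJ)/def2-SVP to ωB97X-D/6-311+G(d,p)//B3LYP-D3(BJ)/def2-SVP, in electronic energy in the gas phase, raises the barrier, counted from the separated molecules, by 3.4 kcal/mol.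

What does a continuum medium around the molecules do to the barrier? Four treatments remain, and the first two share a medium. The barrier, counted from the separated molecules, moves by 0.2 kcal/mol on the way from the gas phase into a conductor-like polarizable continuum model of acetonitrile, at B3LYP-D3(BJ)/def2-SVP, in electronic energy: the two values count as about the same. Next, the barrier, counted from the separated molecules, moves by 0.1 kcal/mol on the way from the gas phase into the SMD (solvation model based on density) continuum model of acetonitrile, at B3LYP-D3(BJ)/def2-SVP, in electronic energy: the two values count as about the same. In the other medium, the barrier, counted from the separated molecules, moves by 0.2 kcal/mol on the way from the gas phase into a conductor-like polarizable continuum model of toluene, at B3LYP-D3(BJ)/def2-SVP, in electronic energy: the two values count as about the same. Then, the barrier, counted from the separated molecules, moves by 0.5 kcal/mol on the way from the gas phase into the SMD (solvation model based on density) continuum model of toluene, at B3LYP-D3(BJ)/def2-SVP, in electronic energy: the two values count as about the same.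

Where does the step lead, once the ring has closed?

The path ends with a -25.9 kcal/mol reaction energy between the minima at the two ends of the path, in electronic energy at B3LYP-D3(BJ)/def2-SVP in the gas phase.

The step also shows a -34.8 kcal/mol reaction energy between the minima at the two ends of the path, in electronic energy at ωB97M-V/def2-TZVP//B3LYP-D3(BJ)/def2-SVP in the gas phase.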